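`CC(C)(c1c(F)c(F)c(F)c(F)c1F)[C:6]#[CH:2].C[S:5][OH:4]`

In the alkyne, the terminal carbon C2 carries one hydrogen, and its neighbour C6 carries a quaternary carbon bearing two methyl groups and a pentafluorophenyl ring. In the sulfenic acid, S5 carries a methyl group and O4, and O4 carries H4. The reaction as drawn is `CC(C)(c1c(F)c(F)c(F)c(F)c1F)[C:6]#[CH:2].C[S:5][OH:4]>>CC(C)(c1c(F)c(F)c(F)c(F)c1F)/[CH:6]=[CH:2]/[S@:5](C)=[O:4]`. Reading across the arrow, C6-H4 forms, C2-S5 forms and O4-H4 breaks, so H4 passes from oxygen to the carbon that holds the quaternary group, while sulfur attaches to the terminal carbon and ends up doubly bonded to O4. The triple bond of the alkyne is drawn as a double bond in the product. The step drawn here, read from left to right, is a syn addition of a sulfenic acid to an alkyne over five centres, giving the vinyl sulfoxide.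

The saddle point of this step and the minima on both sides were optimised at B3LYP-D3(BJ)/def2-SVP, and every other level named below is a single point on those geometries. How high is the barrier at the geometry's own level, what does each of the other levels give for it, and how far does each stand from the first value?

Energies are given in electronic energy at B3LYP-D3(BJ)/def2-SVP in the gas phase, unless something else is named, and a barrier is counted from the separated molecules. The calculation finds a barrier of 6.5 kcal/mol in electronic energy above the separated molecules at B3LYP-D3(BJ)/def2-SVP in the gas phase. The first single point removes the dispersion term from the energy and keeps the basis set. Its result is a barrier of 13.5 kcal/mol in electronic energy above the separated molecules at B3LYP/def2-SVP//B3LYP-D3(BJ)/def2-SVP in the gas phase. The next one restores the dispersion term and changes the basis set. Here the step has a barrier of 7.0 kcal/mol in electronic energy above the separated molecules at B3LYP-D3(BJ)/6-31G(d)//B3LYP-D3(BJ)/def2-SVP in the gas phase. Two further levels replace both the functional and the basis set. The first of them yields a barrier of 5.8 kcal/mol in electronic energy above the separated molecules at PBE0-D3(BJ)/def2-TZVP//B3LYP-D3(BJ)/def2-SVP in the gas phase. The second yields a barrier of 13.1 kcal/mol in electronic energy above the separated molecules at ωB97X-D/def2-TZVP//B3LYP-D3(BJ)/def2-SVP in the gas phase.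

What is the energy of the whole step, from the separate reactants to the separate product? The geometry's own level gives a reaction energy of -27.7 kcal/mol in electronic energy between the separate, relaxed molecules of the two sides at B3LYP-D3(BJ)/def2-SVP in the gas phase. Next stands a reaction energy of -20.8 kcal/mol in electronic energy between the separate, relaxed molecules of the two sides at B3LYP/def2-SVP//B3LYP-D3(BJ)/def2-SVP in the gas phase. The change of basis set brings a reaction energy of -32.5 kcal/mol in electronic energy between the separate, relaxed molecules of the two sides at B3LYP-D3(BJ)/6-31G(d)//B3LYP-D3(BJ)/def2-SVP in the gas phase. Then comes a reaction energy of -38.7 kcal/mol in electronic energy between the separate, relaxed molecules of the two sides at PBE0-D3(BJ)/def2-TZVP//B3LYP-D3(BJ)/def2-SVP in the gas phase. The sequence closes with a reaction energy of -33.9 kcal/mol in electronic energy between the separate, relaxed molecules of the two sides at ωB97X-D/def2-TZVP//B3LYP-D3(BJ)/def2-SVP in the gas phase.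

Now each level is set beside the geometry's own, in the same sequence, beginning with the dispersion term. Here, at B3LYP-D3(BJ)/def2-SVP, in electronic energy, the D3(BJ) dispersion term lowers the barrier, counted from the separated molecules, by 7.0 kcal/mol. For the change of basis set, set against B3LYP-D3(BJ)/def2-SVP, B3LYP-D3(BJ)/6-31G(d)//B3LYP-D3(BJ)/def2-SVP moves the barrier, counted from the separated molecules, by 0.5 kcal/mol, which counts as about the same, both in electronic energy in the gas phase. For the next level, set against B3LYP-D3(BJ)/def2-SVP, PBE0-D3(BJ)/def2-TZVP//B3LYP-D3(BJ)/def2-SVP moves the barrier, counted from the separated molecules, by 0.7 kcal/mol, which counts as about the same, both in electronic energy in the gas phase. For the last one, set against B3LYP-D3(BJ)/def2-SVP, ωB97X-D/def2-TZVP//B3LYP-D3(BJ)/def2-SVP raises the barrier, counted from the separated molecules, by 6.6 kcal/mol, both in electronic energy in the gas phase.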